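The forecaster could see the structures and the bonds that change, and it could see no number of the calculation. The step as drawn is `COc1cccc([C@H:8]([CH:6]=[CH2:3])[O:4][C:7](C)=[NH:1])c1>>COc1cccc(/[CH:8]=[CH:6]/[CH2:3][NH:1][C:7](C)=[O:4])c1`.

The step drawn here, read from left to right, is a [3,3]-sigmatropic rearrangement of an allylic imidate to an amide (the Overman type).

In the drawing, N1-C3 forms and O4-C8 breaks. C7-O4 rises to a double bond and N1-C7 drops to a single bond, while C8-C6 rises to a double bond and C6-C3 drops to a single bond. The aryl ring with its methoxy group stands on C8, C3 is the terminal carbon of the vinyl group, and N1 is the imine nitrogen.

What should the structures alone say about the barrier and the transition state? The forecaster reasoned that the driving force would be large, since the imidate would become an amide and the new carbon-carbon double bond would be conjugated with the aryl ring. The forecaster argued that a step with so large a driving force should have an early transition state. The forecaster reasoned that stretching O4-C8 would build positive character on the benzylic C8 and that the ring could delocalize it. The imidate nitrogen was thought to be a good nucleophile toward C3, and N1-C3 should still be long at the transition state. The forecaster expected N1-C3 to be slightly longer than O4-C8 there. It expected a barrier below that of a plain aliphatic imidate rearrangement.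

How high is the climb? Energies are given in electronic energy at ωB97M-V/def2-TZVP//B3LYP-D3(BJ)/def2-SVP in the gas phase and a barrier is counted from the reactant at its lowest located minimum, unless something else is named. The step as a whole comes with a -18.9 kcal/mol reaction energy between the reactant and the product, each at its lowest located minimum, in electronic energy at ωB97M-V/def2-TZVP//B3LYP-D3(BJ)/def2-SVP in the gas phase. Between its two ends the calculation finds a barrier that comes to 39.2 kcal/mol above the reactant at its lowest located minimum, in electronic energy at ωB97M-V/def2-TZVP//B3LYP-D3(BJ)/def2-SVP in the gas phase. The blind forecast of 24.0 kcal/mol for the barrier in electronic energy above the reactant at its lowest located minimum at ωB97M-V/def2-TZVP//B3LYP-D3(BJ)/def2-SVP in the gas phase came out 15.2 kcal/mol too low.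

Where on the path does the transition state stand? The charges are IAO charges and the bond orders are of Wiberg's kind, in the IAO basis, at B3LYP-D3(BJ)/def2-SVP. At the saddle point the calculation has an N1-C3 bond order of 0.26 at the transition state and an O4-C8 bond order of 0.38. The same structure carries a C7-O4 bond order of 1.34 and a C8-C6 bond order of 1.32. Beside them stand an N1-C7 bond order of 1.56 and a C6-C3 bond order of 1.58. N1-C3 has made 27% of its change in bond order, and O4-C8 has made 60% of its change in bond order. The two forming and breaking bonds have made 43% of their change in bond order on average. The blind forecast that the transition state would be early does not hold: the transition state is central.

How do the two bonds relate along the way? The path runs in one stage, and along the path O4-C8 changes before N1-C3. O4-C8 is further along than N1-C3 at the transition state, with a synchronicity of 0.62 at the transition state.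

What happens to the charges on the ring atoms? The nitrogen shows a charge of -0.47 e on N1 at the reactant end of the path and a charge of -0.47 e on N1 at the transition state. The oxygen shows a charge of -0.34 e on O4 at the reactant end of the path and a charge of -0.47 e on O4 at the transition state. The terminal carbon shows a charge of -0.29 e on C3 at the reactant end of the path and a charge of -0.17 e on C3 at the transition state.

What remains is the geometry of the saddle point. It is a chair: the six atoms of the ring in which the bonds form and break lie roughly as in the chair form of cyclohexane, not as in its boat form.

The new bond comes next. The path ends with N1-C3 measuring 1.45 Å at the product end of the path, and the optimised saddle point has N1-C3 measuring 2.27 Å at the transition state. The forecast of 2.20 Å for N1-C3 came out 0.07 Å too short, which counts as a hit.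

The breaking bond closes the account. The path opens with O4-C8 measuring 1.42 Å at the reactant end of the path, and the saddle point has O4-C8 measuring 1.97 Å at the transition state. The forecast of 2.05 Å for O4-C8 came out 0.08 Å too long, which counts as a hit.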